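The forecaster could see the drawn structures, the bonds that change, the level, the medium and what was asked; it could see no number from the calculation. As a synthetic chemist I start from the same drawing: `Fc1ccc([N:1]=[N+:4]=[N-:7])cc1.OC[C:5]#[CH:2]>>OC[c:5]1[n:1](-c2ccc(F)cc2)[n:4][n:7][cH:2]1`.

As drawn, from left to right, this step is a 1,3-dipolar cycloaddition of an azide to an alkyne.

Partner A is `[N-:7]=[N+:4]=[N:1]c1ccc(F)cc1`, which bears N1, N4 and N7, and partner B is `[CH:2]#[C:5]CO`, which bears C2 and C5. Reading the labels, N1 is the azide nitrogen that carries the fluorophenyl ring and N7 is the far end of the azide. C5 is the alkyne carbon that carries the hydroxymethyl group, and C2 is the terminal alkyne carbon with its hydrogen. Two bonds form, N1-C5 and N7-C2. The product is drawn with a five-membered ring.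

The forecaster reasoned that both partners would have to give up their linear shape, and it thought that this distortion would be the main cost of the barrier. The forecaster argued that neither the fluorophenyl ring nor the hydroxymethyl group would supply much electronic activation. The forecaster judged that an addition with no catalyst would be slow, and it reasoned its way to a figure for the barrier on those grounds.

The two new bonds were the next question. The forecaster reasoned that N1 and C5 each carried a substituent, so N1-C5 would trail and stand longer at the transition state. It expected N7 to come closer to the unsubstituted end at C2. The forecaster guessed a figure for each of the two lengths.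

That left the look of the transition state. The forecaster thought that the strong release of energy would push it toward the reactants, but it thought that the bending needed would keep it from being very early. The forecaster concluded that the transition state would be central.

Now to the calculation, and first to the shape of the route. The path has a single stage. At the saddle point, the optimised structure has N1-C5 at 2.25 Å at the transition state. The forecast of 2.30 Å for N1-C5 proved 0.05 Å too long, which counts as a hit. For the other new bond, the same structure has N7-C2 at 2.11 Å. The forecast of 2.15 Å for N7-C2 proved 0.04 Å too long, which counts as a hit. For comparison, the finished ring has N1-C5 at 1.37 Å at the product end of the path and N7-C2 at 1.36 Å.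

Distances alone tell a chemist only so much, and bond orders are the next thing to read. Charges are IAO charges and bond orders are Wiberg bond orders in the IAO basis, at B3LYP-D3(BJ)/def2-SVP. How far have the two new bonds come at the saddle point? The structure shows a bond order of 0.25 for N1-C5 at the transition state and a bond order of 0.33 for N7-C2. N1-C5 stands at 20% of its change in bond order, and N7-C2 stands at 25% of its change in bond order. The two forming bonds have made 22% of their change in bond order on average. Inside the partners there are a bond order of 2.10 for N4-N7 and a bond order of 2.52 for C5-C2. The blind forecast that the transition state would be central does not hold: this is an early transition state.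

Next I look at the electrons. Taken apart, partner A has the HOMO of partner A at -6.4 eV at B3LYP-D3(BJ)/def2-SVP and the LUMO of partner A at -1.2 eV at B3LYP-D3(BJ)/def2-SVP. Partner B has the HOMO of partner B at -7.4 eV at B3LYP-D3(BJ)/def2-SVP and the LUMO of partner B at 0.4 eV at B3LYP-D3(BJ)/def2-SVP. On the pairing of these orbitals, the gap from the HOMO of partner B to the LUMO of partner A at B3LYP-D3(BJ)/def2-SVP, 6.3 eV, is smaller than the gap from the HOMO of partner A to the LUMO of partner B at B3LYP-D3(BJ)/def2-SVP, 6.8 eV. As for the flow of charge, partner B has given up 0.04 e of charge at the transition state, and partner A has taken up 0.04 e of charge at the transition state.

The energies come at the end of my reading. The setting, unless another is named: enthalpy, ωB97X-D/def2-TZVP//B3LYP-D3(BJ)/def2-SVP, the gas phase, with a barrier measured from the separated molecules. Across the whole step the calculation arrives at a reaction energy that comes to -68.7 kcal/mol between the separate, relaxed molecules of the two sides, in enthalpy at ωB97X-D/def2-TZVP//B3LYP-D3(BJ)/def2-SVP in the gas phase. The cost of reaching the saddle point can be split into distortion and interaction. The electronic distortion energy of partner A at B3LYP-D3(BJ)/def2-SVP in the gas phase, 18.7 kcal/mol, is larger than that of partner B, 8.4 kcal/mol. The full account runs like this: the 18.7 kcal/mol of electronic energy to distort partner A, the 8.4 kcal/mol of electronic energy to distort partner B and the electronic interaction energy of -17.0 kcal/mol between them add up to the barrier of 10.1 kcal/mol in electronic energy above the separated molecules at B3LYP-D3(BJ)/def2-SVP in the gas phase. The figure a synthetic chemist looks for comes next, and it is a barrier of 20.2 kcal/mol above the separated molecules, in enthalpy at ωB97X-D/def2-TZVP//B3LYP-D3(BJ)/def2-SVP in the gas phase. The blind forecast of 24.0 kcal/mol for the barrier in enthalpy above the separated molecules at ωB97X-D/def2-TZVP//B3LYP-D3(BJ)/def2-SVP in the gas phase proved 3.8 kcal/mol too high.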